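Let us start with what is on the board: `C[Si](C)(C)C[N+:7]#[C-:10].Cl[c:11]1[n:3][n:4][c:2](Cl)[n:5][n:1]1>>C[Si](C)(C)C/[N:7]=[C:10]1\[C@@:11]2(Cl)[N:3]=[N:4][C@:2]1(Cl)[N:5]=[N:1]2`.

The ring on the left holds six atoms. C11 and C2 each carry a chlorine, and each of these two carbons has two ring nitrogens as neighbours: N1 and N3 beside C11, N4 and N5 beside C2. In the other molecule, C10 is the terminal carbon and has a formal negative charge. Its only neighbour, N7, has the formal positive charge and bears a methylene group that leads on to the trimethylsilyl group.

Now we look at the right-hand side. C10 is bonded to both C11 and C2, so two bonds form, C10-C11 and C10-C2. Both chlorines are still in place on those carbons. C10-N7 is drawn as a double bond, and N1-N5 and N4-N3 are drawn as double bonds as well.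

The step drawn here, read from left to right, is a [4+1] cycloaddition of an isocyanide to a 1,2,4,5-tetrazine.

We have the saddle point and the minima on both sides optimised at B3LYP-D3(BJ)/def2-SVP, and each other level on the board is a single point on those geometries. So let us put our questions. How high does the saddle point stand above the two separated molecules? How far does that figure differ from one level to another? And what does the step as a whole come to at each level?

The setting, unless another is named: electronic energy, B3LYP-D3(BJ)/def2-SVP, the gas phase, with a barrier measured from the separated molecules.

We take the shifts now, beginning with the level that differs from the geometry's own in its basis set alone. In electronic energy in the gas phase, the change from B3LYP-D3(BJ)/def2-SVP to B3LYP-D3(BJ)/def2-TZVP//B3LYP-D3(BJ)/def2-SVP raises the barrier, counted from the separated molecules, by 4.9 kcal/mol. The remaining level has another functional and another basis set. In electronic energy in the gas phase, the change from B3LYP-D3(BJ)/def2-SVP to M06-2X/6-311+G(d,p)//B3LYP-D3(BJ)/def2-SVP raises the barrier, counted from the separated molecules, by 2.6 kcal/mol.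

With the shifts on the board, we can write up the barriers themselves. On the geometries optimised at B3LYP-D3(BJ)/def2-SVP, the saddle point's and those of the minima on both sides, the barrier in electronic energy above the separated molecules in the gas phase comes to 5.5 kcal/mol at B3LYP-D3(BJ)/def2-SVP, 10.4 kcal/mol at B3LYP-D3(BJ)/def2-TZVP and 8.1 kcal/mol at M06-2X/6-311+G(d,p).

Now we turn to the two ends of the step. At the geometry's own level, the calculation gives a -8.4 kcal/mol reaction energy between the separate, relaxed molecules of the two sides, in electronic energy at B3LYP-D3(BJ)/def2-SVP in the gas phase. Next on the board comes a -3.2 kcal/mol reaction energy between the separate, relaxed molecules of the two sides, in electronic energy at B3LYP-D3(BJ)/def2-TZVP//B3LYP-D3(BJ)/def2-SVP in the gas phase. The remaining level gives a -7.3 kcal/mol reaction energy between the separate, relaxed molecules of the two sides, in electronic energy at M06-2X/6-311+G(d,p)//B3LYP-D3(BJ)/def2-SVP in the gas phase.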